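`N#CCC[C:2](CCC#N)=[O+:8][O-:9].[OH2:6]>>N#CCC[C:2](CCC#N)([O:8][OH:9])[OH:6]`

`C[C:2](C)=[O+:8][O-:9].[OH2:6]>>C[C:2](C)([O:8][OH:9])[OH:6]`

The pair shown is made of two reactions of a single class: from left to right as drawn, an addition of the O-H bond of a single water or alcohol molecule across a carbonyl oxide, computed in the gas phase each time.

The single change between the two structures is one substituent, present twice: each of the two carbon atoms bonded to C2 carries a cyanomethyl group in the cyanomethyl member and a hydrogen atom at that position in the hydrogen member. C2 therefore bears two methyl groups in the hydrogen member, while in the cyanomethyl member each of its two arms runs through two methylene carbons to a cyano group. This placement applies on both sides of the reaction: each cyanomethyl group stands on a carbon next to C2, an atom whose bonds change. The left-hand side of each member consists of two separate molecules. One is the carbonyl oxide, in which C2 is doubly bonded to O8, O8 bears a positive formal charge and the attached O9 a negative one. The other is a single water molecule, with O6 as its oxygen and H6 as the hydrogen that changes partner. The right-hand side is one neutral molecule, in which C2 carries a hydroxyl group through O6 and a two-oxygen chain through O8, with H6 at its end on O9. The bonds C2-O6 and O9-H6 are new. The O6-H6 bond is lost, and C2-O8 drops to a single bond.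

The reaction energies compared come from the single level B3LYP-D3(BJ)/def2-SVP, for the gas phase; structures are not part of the comparison: reactants and products are those of B3LYP-D3(BJ)/def2-SVP, and so are the harmonic frequencies; for both members the reaction energy is taken between the separate, relaxed molecules of the two sides, right-hand side less left-hand side; two reaction energies within 1.0 kcal/mol of each other are too close to call; otherwise the more negative one is named as the lower; each free energy is that of ideal gases at 1 atm and 298.15 K; where two molecules become one, the free motion of two is traded for vibration in one, and the entropy so lost puts the reaction energy in free energy above the electronic one.

In electronic energy the cyanomethyl member shows a reaction energy of -49.2 kcal/mol, the hydrogen member one of -44.1 kcal/mol; the difference comes to 5.1 kcal/mol, and the lower value belongs to the cyanomethyl member.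

The reaction energies in free energy are -33.9 kcal/mol (the cyanomethyl member) and -29.1 kcal/mol (the hydrogen member); the cyanomethyl member's reaction energy is the lower of the two, by 4.8 kcal/mol.

The difference, the hydrogen member's reaction energy less the cyanomethyl member's, is itself a reaction energy: that of a formal exchange, the hydrogen member's reaction run forwards and the cyanomethyl member's run backwards.

Between electronic energy and free energy the shifts in reaction energy are +15.3 kcal/mol for the cyanomethyl member, +15.0 kcal/mol for the hydrogen member; the difference between the two changes by 0.3 kcal/mol, from +5.1 kcal/mol to +4.8 kcal/mol.

Within the class (132 counted pairs from 95 reactions), the median shift of a reaction energy is 15.4 kcal/mol in size, the median change of a difference 0.7 kcal/mol; eight in ten differences change by 1.6 kcal/mol or less; for the 87 pairs that can be ranked in electronic energy, the ranking in free energy is the same in 79, reversed in 1 and too close to call in 7; that count includes this pair.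

For a pair of the class that was not counted, the difference in electronic energy is kept as the estimate in free energy, with 1.6 kcal/mol either way covering eight cases out of ten; in 79 of the 87 ranked pairs the lower member stays the same; single reaction energies are shifted at least twice as much, 15.4 kcal/mol against 0.7 kcal/mol in the median; agreement between the two settings is counted; the accuracy of the harmonic treatment is a separate matter.

Held against that rule, this pair's difference changes by 0.3 kcal/mol, within the rule's 1.6 kcal/mol; and the cyanomethyl member keeps the lower reaction energy from electronic energy to free energy.

How often such an estimate holds was counted on some computed cases of the class; for further cases it may hold less often.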